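`C[N:3]([N:2]=[C:4]=O)[C:8](=O)O`

Both starting materials carry the same skeleton. N3 bears a methyl group, an isocyanate arm that runs through N2 to C4, and an acyl carbon, C8. The one change sits on C8 itself, an atom that trades one bond for another: a hydroxy group in `CN(N=C=O)C(=O)O`, a hydrogen in `CN(C=O)N=C=O`. As drawn, the step is `C[N:3]([N:2]=[C:4]=O)[C:8](=O)O>>C[N:3]1[C:4](=O)[N:2]1[C:8](=O)O`. N3-C4 forms and gives a three-membered ring in the product. N3-C8 breaks and C8-N2 forms, which moves the acyl group from one nitrogen to its neighbour.

From the structures alone, the forecaster pictured C8 bridging both nitrogens on the way over. It reasoned that C8 would have to take up electron density from N2 while its tie to N3 gives way. The forecaster thought that a hydrogen on C8 would leave this carbon a good acceptor. A hydroxy group was expected to feed lone-pair density into the carbonyl group and make C8 a poorer acceptor. The forecaster also thought that the hydroxy group could weaken the link from N3 to C8 and leave N3 a better nucleophile, but it judged that this help would count for less. It judged the acyl shift to be the demanding part of the motion. The forecaster therefore expected the hydrogen member to have the lower barrier by a clear margin.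

For all energies that come now, the level is ωB97M-V/def2-TZVP//B3LYP-D3(BJ)/def2-SVP in the gas phase and the energies are given in electronic energy, unless something else is named; a barrier is counted from the minimum at the reactant end of the path. The blind forecast that the hydrogen member would have the lower barrier holds: the barrier in electronic energy above the minimum at the reactant end of the path at ωB97M-V/def2-TZVP//B3LYP-D3(BJ)/def2-SVP in the gas phase for the hydroxy member, 63.3 kcal/mol, is higher than that for the hydrogen member, 56.4 kcal/mol. On the size of that gap, the blind forecast of 3.0 kcal/mol for the gap by which the hydrogen member would lie below the other, both barriers taken in electronic energy above the minimum at the reactant end of the path at ωB97M-V/def2-TZVP//B3LYP-D3(BJ)/def2-SVP in the gas phase, came out 3.9 kcal/mol too small. Put as a single difference, the barrier in electronic energy above the minimum at the reactant end of the path at ωB97M-V/def2-TZVP//B3LYP-D3(BJ)/def2-SVP in the gas phase of the hydroxy member lies 6.9 kcal/mol above that of the hydrogen member.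

Next comes a look at each saddle point, where the reacting atoms form a ring of four atoms. For what is said about bonds and charges, charges are IAO charges and bond orders are Wiberg bond orders in the IAO basis, at B3LYP-D3(BJ)/def2-SVP. The changed group stands on C8. The bonds to ask about are those of C8, each set against the ring closure. In the calculation, N3-C4 is further along than N3-C8 at the transition state of the hydroxy member, and N3-C4 is further along than C8-N2 at the transition state of the hydroxy member. Turning to the other compound, at the transition state of the hydrogen member, N3-C8 is less advanced than N3-C4, and at the transition state of the hydrogen member, C8-N2 is less advanced than N3-C4. For its two acyl bonds, C8-N2 and N3-C8 are about equally far along at the transition state of the hydrogen member. As to the place on the path, the transition state is late in both members. Across the pair, the two members are about the same in the mean share of their change in bond order that the three forming and breaking bonds have made, the charge on C4, the charge on N2, the charge on N3 and the synchronicity, all at the transition state. The atom that carries the change is another matter: the charge on C8 at the transition state of the hydroxy member, 0.61 e, is more positive than that at the transition state of the hydrogen member, 0.34 e. At the end of the step, the reaction energy in electronic energy between the minima at the two ends of the path at ωB97M-V/def2-TZVP//B3LYP-D3(BJ)/def2-SVP in the gas phase for the hydrogen member, 28.2 kcal/mol, is higher than that for the hydroxy member, 26.7 kcal/mol.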